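Start at the reactant end of the path, where no bond has started to change: `COC(=O)[C:2]#[N+:7][S-:3].CC[C:1]#[C:8]C(=O)OC>>CC[c:1]1[c:2](C(=O)OC)[n:7][s:3][c:8]1C(=O)OC`. The step drawn here, read from left to right, is a 1,3-dipolar cycloaddition of a nitrile sulfide to an alkyne.

Notes to self, left-hand side. The nitrile sulfide, `COC(=O)[C:2]#[N+:7][S-:3]`, is a chain of three atoms: C2, N7 and S3. C2 is triple-bonded to N7, and S3 is the terminal atom, attached to N7 alone. As drawn, the formal plus charge is on N7 and the formal minus charge is on S3. C2 carries one substituent, a methyl ester group, joined through its carbonyl carbon. N7 and S3 carry nothing else.

The alkyne, `CC[C:1]#[C:8]C(=O)OC`, has its triple bond between C1 and C8, and its two ends carry different groups. C1 bears an ethyl group, attached through the methylene carbon. C8 bears a second methyl ester group, again attached through the carbonyl carbon. None of the four reacting atoms C1, C2, S3 and C8 carries a hydrogen, and neither does N7.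

Now the right-hand side, `CC[c:1]1[c:2](C(=O)OC)[n:7][s:3][c:8]1C(=O)OC`. The drawn product is a five-membered ring of three carbons, one nitrogen and one sulfur: an isothiazole. Going round it, the atoms run C1, C2, N7, S3, C8 and back to C1.

Two new bonds close that ring. C2-C1 forms between the nitrile carbon and the ethyl-bearing alkyne carbon. S3-C8 forms between the terminal sulfur and the ester-bearing alkyne carbon. Nothing breaks in this step. C2-N7 and C1-C8 are both drawn as triple bonds on the left, both are ring bonds on the right, and each goes down in order. The formal charges on N7 and S3 are gone from the drawn product.

The substituents stay on their carbons. C2 keeps its ester group and now has the ethyl-bearing C1 as a ring neighbour. On the other side of C1 sits C8 with its ester group. The three ring carbons therefore each bear a group, in the row ester, ethyl, ester, while N7 and S3 are bare ring atoms, with S3 joined to C8.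

At B3LYP-D3(BJ)/def2-SVP in the gas phase: electronic energies, counted from the complex of the two partners; a bond's progress is the share made of its change in Wiberg bond order between the path's two ends. The barrier comes to 10.7 kcal/mol, the reaction energy to -82.5 kcal/mol. The saddle point has C2-C1 at 2.51 Å (bond order 0.17) and S3-C8 at 2.65 Å (bond order 0.19). There the two forming bonds have come 15% of their way on the mean; in its class, 205 steps computed alike, the median is 18% and eight of ten lie between 16% and 20%: this step lies at the lower edge of that span, within a point of its end. These steps split at their median reaction energy, -75.4 kcal/mol: the more downhill half has its saddle points at a median of 17%, the other half at 19%: in this class the bonds have come less far at the saddle points of the more downhill steps; this step is of the more downhill half. Three classes computed alike, in the order of their median reaction energies, each with that median and with the median of how far the bonds have come at its saddle points: this step's class, 205 steps: -75.4 kcal/mol, 18%; a hetero-Diels-Alder reaction of a heterodiene with an alkene, 165 steps: -29.0 kcal/mol, 35%; an electrocyclic ring opening of a cyclobutenone to a vinylketene, 632 steps: -1.5 kcal/mol, 59%. In this step's class the bonds have come within 2 points of the class's median in eight of ten or more of the steps: so much to allow for on a next step of the class; less far the more downhill that next step is. This step's reaction energy is better taken from ωB97M-V/def2-TZVP, which on the same geometries gives -93.4 kcal/mol. At ωB97M-V/def2-TZVP the median reaction energy for this step's class would be about -83 kcal/mol in place of -75.4 kcal/mol.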